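Note to self, for later. The forecaster could see the two structures, the bonds that change, the level and the medium. What it could not see was any energy, any distance, any bond order or any charge from the calculation. So this is what was in front of it: `C[Si:8](C)(C)[C:3](c1c(F)c(F)c(F)c(F)c1F)=[O:9]>>C[Si:8](C)(C)[O:9][C:3]c1c(F)c(F)c(F)c(F)c1F`.

The step drawn here, read from left to right, is a 1,2-shift of silicon from carbon to oxygen in an acylsilane.

Reading the left side: Si8 is bonded to C3 and to three methyl groups, and C3 carries O9 as a carbonyl oxygen, along with a six-membered ring that has a fluorine on each of its five free carbons. Reading the right side: Si8 is bonded to O9, and C3 has only two neighbours, O9 and the ring. Si8-O9 forms and Si8-C3 breaks. C3-O9 drops to a single bond.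

The forecaster reasoned that a carbonyl compound was being turned into a carbene, and that the step would therefore be uphill. It reasoned that silicon would suit such a migration because it could become hypercoordinate and bond strongly to oxygen. The forecaster pictured the oxygen lone pair attacking silicon as the silicon-carbon bond loosened. It thought the new silicon-oxygen bond would partly offset the loss of the carbonyl pi bond. The forecaster argued that the fluorinated ring would lower the empty carbene orbital and trim the barrier a little. The forecaster judged the transition state late because an uphill step should resemble the carbene more than the ketone. The silicon-carbon bond should then be stretched well beyond its normal length. The silicon-oxygen bond should already be fairly short, close to its final value.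

Now the calculation, starting with the climb. Energies are given in electronic energy at ωB97M-V/def2-TZVP//B3LYP-D3(BJ)/def2-SVP in the gas phase, unless something else is named, and a barrier is counted from the minimum at the reactant end of the path. For this step the calculation has a barrier in electronic energy above the minimum at the reactant end of the path at ωB97M-V/def2-TZVP//B3LYP-D3(BJ)/def2-SVP in the gas phase that comes to 30.0 kcal/mol. The blind forecast of 28.0 kcal/mol for the barrier in electronic energy above the minimum at the reactant end of the path at ωB97M-V/def2-TZVP//B3LYP-D3(BJ)/def2-SVP in the gas phase came out 2.0 kcal/mol too low, which counts as a hit. The step as a whole comes with a reaction energy of 22.3 kcal/mol in electronic energy between the minima at the two ends of the path at ωB97M-V/def2-TZVP//B3LYP-D3(BJ)/def2-SVP in the gas phase.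

Next, the geometry, taking the breaking bond on its own. The optimised reactant has an Si8-C3 distance of 1.95 Å at the reactant end of the path, and the saddle point has an Si8-C3 distance of 2.05 Å at the transition state. The forecast of 2.35 Å for Si8-C3 came out 0.30 Å too long.

On to the forming bond, where the saddle point shows an Si8-O9 distance of 1.88 Å. The forecast of 1.95 Å for Si8-O9 came out 0.07 Å too long, which counts as a hit. Then comes an Si8-O9 distance of 1.75 Å at the product end of the path.

How far have the bonds come at the saddle point? By bond order is meant the Wiberg bond order in the IAO basis, by charge the IAO charge, at B3LYP-D3(BJ)/def2-SVP. The two bonds on the move stand as Si8-O9 with a bond order of 0.40 at the transition state and Si8-C3 with a bond order of 0.45. The carbonyl bond appears as C3-O9 with a bond order of 1.58.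

What does the motion across the saddle point look like? The structure has a single imaginary frequency of 147i cm-1. Si8-O9 makes up 49% of the stretching of the two forming and breaking bonds in the imaginary mode, and Si8-C3 makes up 51% of the stretching of the two forming and breaking bonds in the imaginary mode.

Charges are worth reading only in pairs, reactant beside saddle point. For silicon the pair is a charge of 1.05 e on Si8 at the reactant end of the path and a charge of 1.24 e on Si8 at the transition state. For the oxygen it is a charge of -0.36 e on O9 at the reactant end of the path and a charge of -0.45 e on O9 at the transition state. For the carbon it is a charge of 0.12 e on C3 at the reactant end of the path and a charge of 0.01 e on C3 at the transition state.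

Last question: where on the path does the saddle point stand? Si8-O9 has covered 59% of the way to its product bond order, and Si8-C3 has covered 46% of the way to its product bond order. The two forming and breaking bonds have made 53% of their change in bond order on average. The calculation also gives a synchronicity of 0.87 at the transition state. The blind forecast that the transition state would be late does not hold: this is a central transition state.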